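`O=c1o[cH:1][cH:2][cH:8][c:7]1F.[CH:5]#[CH:4]>>O=C1O[C@H:1]2[CH:2]=[CH:8][C@:7]1(F)[CH:5]=[CH:4]2`

`O=c1o[cH:1][cH:2][cH:8][c:7]1F.C[Si](C)(C)[C:5]#[CH:4]>>C[Si](C)(C)[C:5]1=[CH:4][C@H:1]2OC(=O)[C@:7]1(F)[CH:8]=[CH:2]2`

Read from left to right, both reactions drawn here are of one class: each is a Diels-Alder reaction of a 2-pyrone with an alkyne.

One group separates the two drawings: C5 of the alkyne carries a hydrogen atom in the hydrogen member and a trimethylsilyl group in the trimethylsilyl member. C4, the other alkyne carbon, carries a hydrogen atom in both. The partner of the alkyne is the same fluorinated pyrone for both members, a six-membered ring lactone with its ring oxygen bonded to the carbonyl carbon. Going round from that oxygen, the ring runs through C1, C2, C8 and C7 and back to the carbonyl carbon, and the fluorine sits on C7. In both members two new bonds form, C7-C5 and C1-C4, and no bond breaks as drawn. C8-C2 rises to a double bond, C7-C8 and C2-C1 each drop to a single bond, and C5-C4 drops to a double bond. C5 is an atom that gains a bond, and the changed group stands directly on it. Each product is a bridged bicyclic lactone: C1 and C7 are the bridgeheads, linked by the ester unit, by C2 and C8, and by C4 and C5, with a double bond in each of the two carbon bridges.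

Which barrier is the lower is said only for gaps over 1.0 kcal/mol; a barrier means, for both members, the height above the separated molecules; electronic energy and the gas phase apply to every barrier here; both levels use one set of geometries, optimised at B3LYP-D3(BJ)/def2-SVP.

The barriers at B3LYP/def2-SVP are 24.1 kcal/mol for the hydrogen member and 23.4 kcal/mol for the trimethylsilyl member, a gap of 0.7 kcal/mol: too close to call.

The hydrogen member's barrier stands at 17.4 kcal/mol and the trimethylsilyl member's at 12.7 kcal/mol at B3LYP-D3(BJ)/def2-SVP; the gap is 4.7 kcal/mol, and the lower barrier is the trimethylsilyl member's.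

From B3LYP/def2-SVP to B3LYP-D3(BJ)/def2-SVP the hydrogen member's barrier moves by -6.7 kcal/mol and the trimethylsilyl member's by -10.7 kcal/mol: the gap (the trimethylsilyl member's barrier less the hydrogen member's) goes from -0.7 kcal/mol to -4.7 kcal/mol and so moves by 4.0 kcal/mol.

For the 533 pairs counted in this class, which 315 reactions make up, barriers move by 9.3 kcal/mol in the median, gaps by 0.9 kcal/mol, each taken without its sign; in eight of ten pairs the gap moves by 2.0 kcal/mol at most; 329 of the pairs have a gap that is called at B3LYP/def2-SVP: at B3LYP-D3(BJ)/def2-SVP the order is kept in 238 of these, turned round in 6 and too close to call in 85; this pair is one of those counted.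

Where a further pair of the class comes in, the estimate of the gap at B3LYP-D3(BJ)/def2-SVP is the gap at B3LYP/def2-SVP, to within 2.0 kcal/mol in eight cases of ten; a single barrier is another matter: its median move, 9.3 kcal/mol, is at least twice the gap's, 0.9 kcal/mol; these numbers are on the change of level alone, not on how true either level is.

The gap of this pair moves by 4.0 kcal/mol, which lies beyond the 2.0 kcal/mol that covers eight cases of ten; and an order that cannot be called at B3LYP/def2-SVP is called at B3LYP-D3(BJ)/def2-SVP: the lower barrier is the trimethylsilyl member's.

How often such an estimate holds was counted on some computed cases of the class; for further cases it may hold less often.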